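Question: for the addition of `CC#[N+][O-]` to `O=C1C=CC(=O)C(Br)=C1`, describe which bonds change and follow the reaction along its computed path to the product `CC1=NO[C@@H]2C(=O)C=CC(=O)[C@]12Br`.

The answer starts from the drawn structures, written with labels as `C[C:7]#[N+:2][O-:1].O=C1C=CC(=O)[CH:8]=[C:9]1Br>>C[C:7]1=[N:2][O:1][C@@H:8]2C(=O)C=CC(=O)[C@:9]12Br`. In the nitrile oxide, C7 carries a methyl group and is drawn with a triple bond to N2. N2 bears the formal positive charge, and the terminal O1 bears the formal negative charge. In the other partner, a six-membered ring holds two carbonyl groups and two carbon-carbon double bonds. One of these double bonds is C9-C8. C9 carries the bromine atom and sits next to one carbonyl carbon. C8 carries a hydrogen atom and sits next to the other carbonyl carbon. The second ring double bond has hydrogen on both carbons and keeps its place in the product as drawn.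

Two bonds form: C7-C9 forms and O1-C8 forms. The bond C7-N2 drops to a double bond and C9-C8 drops to a single bond. The reacting atoms O1, N2, C7, C9 and C8 make up a ring of five atoms at the transition state. In the product this new ring shares the C9-C8 edge with the old one, so C9 ends up bonded to bromine, to a carbonyl carbon, to C8 and to C7.

Four questions remain open. How high is the barrier? Where on the path does the transition state lie? Do the bond changes come in one stage or in several? How far have the two new bonds come at the two ends of the path?

Two conventions are needed: by bond order is meant the Wiberg bond order in the IAO basis, and what follows is electronic energy at B3LYP-D3(BJ)/def2-SVP in the gas phase wherever nothing else is named, with each barrier counted from the complex of the two partners.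

The place to look near the reactant end is the pair of gaps between the partners, from C7 to C9 and from O1 to C8. In the calculation, 3% into the stretch of the path in which the bonds change, the electronic energy at B3LYP-D3(BJ)/def2-SVP in the gas phase stands at 7.2 kcal/mol above the complex of the two partners; C7-C9 is 2.61 Å long (bond order 0.05), O1-C8 is 2.46 Å long (0.07).

Next comes the top of the path. The computed climb amounts to a 16.7 kcal/mol barrier in electronic energy above the complex of the two partners at B3LYP-D3(BJ)/def2-SVP in the gas phase. A single-point energy on the same geometry gives an 18.2 kcal/mol barrier in electronic energy above the complex of the two partners at ωB97M-V/def2-TZVP//B3LYP-D3(BJ)/def2-SVP in the gas phase. As for its position, the transition state lies at 42% of the stretch of the path in which the bonds change, and judged by how far the bond changes have come, the transition state is early. On the course of the bond changes, along the path the bonds change in one stage. For each new bond the midpoint of its change can be located: C7-C9 is half changed at 52% of the stretch of the path in which the bonds change, and O1-C8 is half changed at 58% of that stretch.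

What is left to inspect is the product end, where the same two contacts are now ring bonds of the bicyclic product. There, 99% into the stretch of the path in which the bonds change, the electronic energy at B3LYP-D3(BJ)/def2-SVP in the gas phase stands at 16.4 kcal/mol below the complex of the two partners; C7-C9 is 1.55 Å long (bond order 0.94), O1-C8 is 1.58 Å long (0.84).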